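Start with what sits at the reacting atoms in `C[C:3]1=[CH:6][CH:5]=[CH:8][C:7](C)(C)[S:1]1>>C[C:3](/[CH:6]=[CH:5]\[CH:8]=[C:7](C)C)=[S:1]`. C7 carries two methyl groups, C3 carries one methyl group, and S1 has just its two ring bonds. C8, C5 and C6 each carry one hydrogen. As drawn, from left to right, this step is a six-electron ring opening of a 2H-thiopyran, in which the bond from sulfur to the saturated ring carbon breaks, to an open-chain thiocarbonyl compound with a cis middle double bond. What do you see in the ring? Six atoms, S1, C3, C6, C5, C8 and C7, with double bonds at C6-C3 and C8-C5. Which bond breaks? S1-C7 breaks. And the others you can read off the drawing? C7-C8 rises to a double bond, C5-C6 rises to a double bond, and S1-C3 rises to a double bond. C6-C3 drops to a single bond, and C8-C5 drops to a single bond. What is new in the product? S1 is bound to C3 alone, and the chain ends at C7 with its methyl pair. Both barriers are electronic energies in the gas phase, counted from the reactant at its lowest located minimum, on geometries from B3LYP-D3(BJ)/def2-SVP. This step's barrier reads 24.4 kcal/mol at B3LYP-D3(BJ)/def2-SVP and 32.3 kcal/mol at ωB97M-V/def2-TZVP, a move by +7.9 kcal/mol. The median move among 290 steps of its class computed alike is +8.0 kcal/mol; the middle eight tenths reach from +7.2 kcal/mol to +8.5 kcal/mol: this step lies inside that span. For a next step computed alike expect the barrier at ωB97M-V/def2-TZVP within 0.8 kcal/mol of its barrier at B3LYP-D3(BJ)/def2-SVP plus the class's median: no fewer than eight of ten counted steps lay within the allowance. By themselves this step's two barriers differ by 7.9 kcal/mol; the class's median added gives a sum of 32.4 kcal/mol, 0.1 kcal/mol away: within the allowance. This step belongs to the 290 steps counted.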